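Given `FC(F)(F)[C:3]1=[CH:4][C@H:1]([B:9]2OCCO2)[CH:8]=[CH:5]1>>FC(F)(F)[C:3]1=[CH:5][C@@H:8]([B:9]2OCCO2)[CH:1]=[CH:4]1`, how high is the barrier, how long are the changing boron-carbon bonds at the transition state, and where does that transition state lie along the path?

The forecaster could see the structures and the bonds that change, and it could see no number of the calculation. The drawing shows a five-membered carbon ring with the atoms C3, C4, C1, C8 and C5 in that order. C3 bears the trifluoromethyl group, and it keeps that group on both sides of the arrow. C1 is the saturated ring carbon on the left: it bears one hydrogen and B9, the boron of a five-membered dioxaborolane ring, in which B9 is bonded to two oxygens. C3-C4 and C8-C5 are drawn as double bonds on that side. C1 and C8 are ring neighbours. C3 lies two ring bonds from C1 by way of C4, and two ring bonds from C8 by way of C5. On the right of the arrow, B9 stands on C8, which is now the saturated carbon, and the double bonds are drawn at C1-C4 and C5-C3. Thus B9-C8 forms and B9-C1 breaks. C1-C4 rises to a double bond and C5-C3 rises to a double bond, while C8-C5 drops to a single bond and C3-C4 drops to a single bond.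

The step drawn here, read from left to right, is a [1,5]-sigmatropic shift of a boryl group around a cyclopentadiene ring.

The two sides of this step are mirror images of one molecule, which a drawing without stereo marks does not show: the step is degenerate.

From these structures the forecaster pictured a bridged transition state. It expected boron to sit over the edge between C1 and C8 with partial bonds to both carbons. The forecaster reasoned that the empty p orbital of boron would make the migration easy. The forecaster thought that the two ring oxygens would donate into that orbital. That donation should blunt the electrophilicity of boron and raise the barrier relative to a bare dialkylborane. The forecaster expected the trifluoromethyl group to pull electron density from the ring. That pull should stabilise the anion-like ring character of the bridged structure and partly offset the damping by the oxygens. The forecaster judged the barrier by weighing these effects against each other. The forecaster reasoned that symmetry would make the transition state central, with the two boron-carbon bonds equal in length. It expected each of them to be stretched beyond a normal boron-carbon single bond.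

The calculation now takes up these questions in turn, starting with the energy. What follows is electronic energy at ωB97X-D/def2-TZVP on geometries from B3LYP-D3(BJ)/def2-SVP in the gas phase, with each barrier counted from the minimum at the reactant end of the path, wherever nothing else is named. The path has a single stage. The balance of the step is a reaction energy of 0.1 kcal/mol in electronic energy between the minima at the two ends of the path at ωB97X-D/def2-TZVP//B3LYP-D3(BJ)/def2-SVP in the gas phase. For the climb itself, the calculation gives a barrier that comes to 14.0 kcal/mol in electronic energy above the minimum at the reactant end of the path at ωB97X-D/def2-TZVP//B3LYP-D3(BJ)/def2-SVP in the gas phase. The blind forecast of 18.0 kcal/mol for the barrier in electronic energy above the minimum at the reactant end of the path at ωB97X-D/def2-TZVP//B3LYP-D3(BJ)/def2-SVP in the gas phase proved 4.0 kcal/mol too high.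

The geometry is the next matter. The breaking bond starts as B9-C1 at 1.59 Å at the reactant end of the path, and the path then passes through B9-C1 at 1.78 Å at the transition state. The forecast of 1.97 Å for B9-C1 proved 0.19 Å too long. The forming bond finishes as B9-C8 at 1.59 Å at the product end of the path, and on the way there the path passes through B9-C8 at 1.77 Å at the transition state. The forecast of 1.97 Å for B9-C8 proved 0.20 Å too long.

What remains is how far each bond has come. The charges are IAO charges and the bond orders are of Wiberg's kind, in the IAO basis, at B3LYP-D3(BJ)/def2-SVP. The two boron-carbon bonds stand at B9-C8 with a bond order of 0.51 at the transition state and B9-C1 with a bond order of 0.49. Around the ring stand C1-C4 with a bond order of 1.32 and C5-C3 with a bond order of 1.42. The ring also has C8-C5 with a bond order of 1.30 and C3-C4 with a bond order of 1.40. Boron carries 0.51 e on B9 at the reactant end of the path and 0.51 e on B9 at the transition state. The ring carbon that loses boron carries -0.26 e on C1 at the reactant end of the path and -0.20 e on C1 at the transition state. The ring carbon that receives it carries -0.13 e on C8 at the reactant end of the path and -0.20 e on C8 at the transition state. Measured along the way between the two ends, B9-C8 has covered 55% of the way to its product bond order, and B9-C1 has covered 47% of the way to its product bond order. The two forming and breaking bonds have made 51% of their change in bond order on average. The blind forecast that the transition state would be central holds: this is a central transition state.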